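The nitrone `C=C/[CH:5]=[N+:8](/C)[O-:9]` carries a vinyl group and a hydrogen on its carbon C5 and a methyl group on its nitrogen N8, with a formal positive charge on N8 and a formal negative charge on the oxygen O9. The imine `COC[N:3]=[CH2:7]` has a bare methylene end at C7 and a methoxymethyl group on its nitrogen N3. The other side of the step is the product `C=C[C@@H:5]1[N:8](C)[O:9][N:3](COC)[CH2:7]1`. As drawn, from left to right, this step is a 1,3-dipolar cycloaddition of a nitrone to an imine. This way round is one of two ways in which these two partners could add; calculation alone does not settle which way such partners take in an experiment. Two bonds form: C5-C7 joins the nitrone carbon to the imine carbon, and O9-N3 joins the nitrone oxygen to the imine nitrogen. The double bond C5-N8 drops to a single bond. The double bond C7-N3 also drops to a single bond. The formal charges on N8 and O9 are gone in the product. The product's ring is saturated and five-membered, with two adjacent carbons and three heteroatoms, the oxygen lying between the two nitrogens. In this ring, C5 holds four different substituents, namely hydrogen, the vinyl group, N8 and C7, and is drawn as a stereocentre of one defined configuration. C7 is a ring methylene bonded to C5 and N3. Both levels are run on one set of geometries, from B3LYP-D3(BJ)/def2-SVP; the energies are electronic, in the gas phase; by reaction energy is meant the difference between the separate, relaxed molecules of the two sides. This step's reaction energy reads 6.4 kcal/mol at B3LYP-D3(BJ)/def2-SVP and 1.9 kcal/mol at ωB97M-V/def2-TZVP; the shift is -4.5 kcal/mol. Within the class, over 73 counted steps, the median shift is -2.9 kcal/mol, with eight of ten between -5.4 kcal/mol and -1.5 kcal/mol; among those counted, this step lies inside that span. For a further step in this class, take 2.9 kcal/mol off the value at B3LYP-D3(BJ)/def2-SVP, and the result estimates that step's reaction energy at ωB97M-V/def2-TZVP, give or take 2.5 kcal/mol, that span's farthest reach from its median; the margin tells how well the one level can stand in for the other in this class, not how accurate either is. Applied to this step, the rule turns 6.4 kcal/mol into 3.5 kcal/mol (less 2.9 kcal/mol), against 1.9 kcal/mol at ωB97M-V/def2-TZVP, 1.6 kcal/mol away, inside the margin.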